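`C[C:9](C)=[C:7]=O.CC(C(C)C)=[C:3]=[O:8]`

Notes to self on this ketene pair. Start with what hangs on the reacting atoms. C9 carries two methyl groups and no hydrogen. It is double-bonded to C7, and C7 has one other neighbour, its own doubly bonded oxygen. That molecule is `C[C:9](C)=[C:7]=O`. The partner is `CC(C(C)C)=[C:3]=[O:8]`. Here C3 sits between O8 and a carbon bearing one methyl group and one isopropyl group, and both neighbours of C3 are double-bonded to it. The branching of the isopropyl group stands two atoms away from C3. O8 is a terminal oxygen with C3 as its one neighbour. Neither ketene has a ring. The product as drawn is `C/C(C(C)C)=[C:3]1/[C:9](C)(C)[C:7](=O)[O:8]1`, and it holds every atom of both ketenes. As drawn, from left to right, this step is a [2+2] cycloaddition of two ketenes to a 4-alkylidene beta-lactone (the diketene type).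

Which atoms pair up? C9 bonds to C3, and C9-C3 is a new bond. C7 bonds to O8, and C7-O8 is a new bond. Two bonds form and none breaks outright. Each ketene reacts through a different double bond. On the dimethyl side, the carbon-carbon double bond C9-C7 drops to a single bond. On the other ketene, the carbon-oxygen double bond C3-O8 drops to a single bond.

The product has a new four-membered ring. Its members are C3, C9, C7 and O8. C9 is now a ring carbon with four carbon neighbours, two of them its methyl groups. C7 is a ring carbonyl carbon that has kept its doubly bonded oxygen, and O8 is the ring oxygen. C3 is a ring carbon with an exocyclic double bond to the carbon bearing the methyl and isopropyl groups.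

On geometries from B3LYP-D3(BJ)/def2-SVP throughout: electronic energies in the gas phase, with barriers from the separated molecules. 22.1 kcal/mol at B3LYP-D3(BJ)/def2-SVP, 24.8 kcal/mol at B3LYP-D3(BJ)/def2-TZVP: this step's barrier moves by +2.7 kcal/mol between the two. Its class, 266 steps computed alike, has a median of +2.5 kcal/mol for that change, with eight of ten from +1.2 kcal/mol to +3.4 kcal/mol: this step lies inside that span. Add the class's median to a barrier at B3LYP-D3(BJ)/def2-SVP: in eight of ten or more of these steps the sum lay within 1.3 kcal/mol of the barrier at B3LYP-D3(BJ)/def2-TZVP; on a next step of the class allow for as much. Tried on this step: 24.6 kcal/mol expected, 24.8 kcal/mol found at B3LYP-D3(BJ)/def2-TZVP: off by 0.2 kcal/mol, inside the allowance.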